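What can be read off the drawing before any number is consulted? The reaction as drawn is `COC[N:1]=[N+:2]=[N-:9].CC(=O)[C:4](C)=[CH2:8]>>COC[N:1]1[N:2]=[N:9][C@:4](C)(C(C)=O)[CH2:8]1`. The azide `COC[N:1]=[N+:2]=[N-:9]` is common to both members. Which groups sit on the reacting atoms? N1 carries a methoxymethyl group, and C8 is a methylene end with no group on it. C4 carries a methyl group and a carbonyl group: acetyl in `[CH2:8]=[C:4](C)C(C)=O`, formyl in `[CH2:8]=[C:4](C)C=O`. That carbonyl group is the one change in the pair, and it stands directly on a reacting atom. Two bonds must form, N1-C8 and N9-C4, and C8-C4 drops to a single bond, as does N1-N2.

What should the change on C4 do to the barrier? From the structures one would expect the formyl member to have the lower barrier. The forecaster reasoned that the aldehyde was the stronger acceptor because the extra methyl of the acetyl group would push electron density into the carbonyl. A lower-lying acceptor orbital should narrow the frontier-orbital gap to the azide and bring the barrier down. The forecaster argued further that the acetyl methyl would press close to the methyl on C4 and to the incoming N9. The formyl hydrogen would bring no such contact. Both effects should favour the formyl member, and the forecaster guessed a definite margin between the two barriers.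

The level is ωB97M-V/def2-TZVP//B3LYP-D3(BJ)/def2-SVP in the gas phase, the energies are given in electronic energy and a barrier is counted from the separated molecules, unless something else is named. The blind forecast that the formyl member would have the lower barrier does not hold: the barrier in electronic energy above the separated molecules at ωB97M-V/def2-TZVP//B3LYP-D3(BJ)/def2-SVP in the gas phase for the formyl member, 17.8 kcal/mol, is higher than that for the acetyl member, 16.0 kcal/mol. And the size of the gap? The blind forecast of 1.5 kcal/mol for the gap by which the formyl member would lie below the other, both barriers taken in electronic energy above the separated molecules at ωB97M-V/def2-TZVP//B3LYP-D3(BJ)/def2-SVP in the gas phase, came out 3.3 kcal/mol too large. With the acetyl group in place of the formyl group on C4, the barrier in electronic energy above the separated molecules at ωB97M-V/def2-TZVP//B3LYP-D3(BJ)/def2-SVP in the gas phase of the acetyl member lies 1.8 kcal/mol below that of the formyl member.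

A sceptic now turns to the transition states. The varied group stands on C4. The bond to ask about is N9-C4, and then N1-C8 at the methylene end. By bond order is meant the Wiberg bond order in the IAO basis, at B3LYP-D3(BJ)/def2-SVP. How far has each of these bonds come in each member, and how evenly? The two members are about the same in the mean share of their change in bond order that the two forming bonds have made, the share of its change in bond order that N1-C8 has made, the share of its change in bond order that N9-C4 has made and the synchronicity, all at the transition state. And where on the path does each saddle point sit? The transition state is early in both members.

Where does each path end? The drawn products, `COCN1C[C@@](C)(C(C)=O)N=N1` for acetyl and `COCN1C[C@@](C)(C=O)N=N1` for formyl, each hold a ring of five atoms. What has to be known here is the energy between the two sides. The reaction energy in electronic energy between the separate, relaxed molecules of the two sides at ωB97M-V/def2-TZVP//B3LYP-D3(BJ)/def2-SVP in the gas phase for the formyl member, -27.8 kcal/mol, is higher than that for the acetyl member, -31.0 kcal/mol.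

A careful reader also asks for a second reading of the same two barriers: the barrier in electronic energy above the separated molecules at B3LYP-D3(BJ)/def2-SVP in the gas phase for the formyl member, 10.5 kcal/mol, is higher than that for the acetyl member, 8.7 kcal/mol.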